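`O=[C:7]=[CH:2]F.Clc1ccccc1[CH:5]=[O:9]>>O=[C:7]1[C@@H:2](F)[C@H:5](c2ccccc2Cl)[O:9]1`

`O=[C:7]=[CH:2]Br.Clc1ccccc1[CH:5]=[O:9]>>O=[C:7]1[C@H:2](Br)[C@@H:5](c2ccccc2Cl)[O:9]1`

Taken from left to right as drawn, each of the two reactions is a [2+2] cycloaddition of a ketene with a carbonyl compound to a beta-lactone.

The aldehyde is the same in the fluoro member and the bromo member: `Clc1ccccc1[CH:5]=[O:9]`, with C5 as its carbonyl carbon and O9 as its carbonyl oxygen, stands on both left-hand sides. Its partner there is a ketene, `O=[C:7]=[CH:2]F` in the fluoro member and `O=[C:7]=[CH:2]Br` in the bromo member, in which C7 is double-bonded to C2. Each right-hand side is one molecule, `O=[C:7]1[C@@H:2](F)[C@H:5](c2ccccc2Cl)[O:9]1` for the fluoro member and `O=[C:7]1[C@H:2](Br)[C@@H:5](c2ccccc2Cl)[O:9]1` for the bromo member, and it holds a four-membered ring. That ring runs from C2 through C5 and O9 to C7. Two bonds form in each reaction: C2-C5 and C7-O9. C2-C7 drops to a single bond, and C5-O9 drops to a single bond. The one group that is changed is the halogen: fluorine in the fluoro member, bromine in the bromo member. It stands on C2, an atom whose bonds change, on each side of the reaction: on the left-hand side C2 is the end carbon of the ketene, and on the right-hand side it is the ring carbon between C5 and C7.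

Which member has the lower, that is the more negative, reaction energy is said only for differences above 1.0 kcal/mol; neither the kind of energy nor the medium changes: each number is an electronic reaction energy in the gas phase; the structures of reactants and products were optimised once, at B3LYP-D3(BJ)/def2-SVP, and both levels use them; one definition serves both members: right-hand side less left-hand side, taken between the separate, relaxed molecules of the two sides.

The fluoro member's reaction energy at B3LYP/def2-SVP amounts to -37.0 kcal/mol, the bromo member's to -27.2 kcal/mol; the difference comes to 9.8 kcal/mol, and the lower value belongs to the fluoro member.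

For the reaction energy at B3LYP-D3(BJ)/def2-SVP the calculation returns -41.8 kcal/mol for the fluoro member and -33.8 kcal/mol for the bromo member; the fluoro member's reaction energy is the lower of the two, by 8.0 kcal/mol.

Subtracting the fluoro member's reaction energy from the bromo member's gives the energy of a formal exchange: the bromo member's reaction forwards, the fluoro member's backwards.

Between B3LYP/def2-SVP and B3LYP-D3(BJ)/def2-SVP the shifts in reaction energy are -4.8 kcal/mol for the fluoro member, -6.6 kcal/mol for the bromo member; the difference between the two changes by 1.8 kcal/mol, from +9.8 kcal/mol to +8.0 kcal/mol.

In this class, where 461 pairs of 357 reactions are counted, one reaction energy shifts by 5.4 kcal/mol and a pair's difference by 0.9 kcal/mol (median sizes); in eight pairs out of ten the difference changes by 1.5 kcal/mol at most; 396 pairs can be ranked at B3LYP/def2-SVP, and at B3LYP-D3(BJ)/def2-SVP the ranking is unchanged in 379, reversed in none and lost, as too close, in 17; the pairs counted for the class include this pair.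

Given a further pair from this class, the difference at B3LYP/def2-SVP is kept as the estimate at B3LYP-D3(BJ)/def2-SVP, with 1.5 kcal/mol either way covering eight cases out of ten; in 379 of the 396 ranked pairs the lower member stays the same; for a single reaction energy the median shift is 5.4 kcal/mol: at least twice a difference's 0.9 kcal/mol; the 1.5 kcal/mol reflects how the differences scatter, not how accurate either level is.

For this pair the rule is off by 1.8 kcal/mol, a miss outside the 1.5 kcal/mol that covers eight pairs in ten; at B3LYP/def2-SVP as at B3LYP-D3(BJ)/def2-SVP, the lower reaction energy belongs to the fluoro member.

How often such an estimate holds was counted on some computed cases of the class; for further cases it may hold less often.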